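I begin with what the forecaster had. It could see the structures, the bonds that change, the level, the medium and the question. It could see no number of the calculation.

The step as drawn is `CC/[CH:3]=[N+:8](/C)[CH2-:6].C[C:4]#[C:5]CO>>CC[C@@H:3]1[N:8](C)[CH2:6][C:4](C)=[C:5]1CO`. As drawn, from left to right, this step is a 1,3-dipolar cycloaddition of an azomethine ylide to an alkyne. Partner A is `[CH2-:6]/[N+:8](C)=[CH:3]\CC`, which bears C3, C6 and N8, and partner B is `C[C:4]#[C:5]CO`, which bears C4 and C5.

I read the left side. N8 carries the positive charge and a methyl group. It is double-bonded to C3, which bears an ethyl group. C6 is a methylene end with the negative charge, joined to N8 by a single bond. In partner B, C4 and C5 are triple-bonded. C4 bears a methyl group and C5 bears a hydroxymethyl group.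

Now the right side. C3-C5 forms. C6-C4 forms. C3-N8 drops to a single bond. C5-C4 is drawn triple on the left and double on the right. The drawn product ring has five atoms: C3, N8, C6, C4 and C5.

I follow the forecaster now. The forecaster reasoned that the filled orbital of partner A would lie high and push into the empty orbital of partner B. It assumed that neither the methyl nor the hydroxymethyl group would withdraw electrons. The forecaster judged that pairing favourable, but it expected a cost for bending the alkyne and for losing the delocalization of the ylide. It thought an alkyne should be a poorer partner than an alkene because its empty orbital would lie higher. It concluded that these costs would add to the climb above the complex.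

The forecaster thought C6 would be the most exposed and most carbanion-like end. It reasoned that C4 would present only a small methyl group. It expected the pair C3 and C5 to be less accessible, with an ethyl group on one side and a hydroxymethyl group on the other. It thought C3 should also be slightly less nucleophilic. The forecaster concluded that C6-C4 would be the shorter new bond at the transition state and that C3-C5 would be the longer. It reasoned that a reactive dipole and a strongly exothermic closure should bring the transition state early, with both new bonds still long.

Now I leave the forecast and go to the calculation. Unless the sentence names something else, read every energy as electronic energy at PBE0-D3(BJ)/def2-TZVP on geometries from B3LYP-D3(BJ)/def2-SVP in the gas phase and every barrier as measured from the complex of the two partners. The saddle point has a single imaginary frequency of 260i cm-1. The path has a single stage.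

How high is the saddle point? The calculation gives a 4.4 kcal/mol barrier at PBE0-D3(BJ)/def2-TZVP//B3LYP-D3(BJ)/def2-SVP in the gas phase, in electronic energy, above the complex of the two partners. The blind forecast of 12.0 kcal/mol for the barrier in electronic energy above the complex of the two partners at PBE0-D3(BJ)/def2-TZVP//B3LYP-D3(BJ)/def2-SVP in the gas phase turned out 7.6 kcal/mol too high.

And the other end of the path? There I find a -80.8 kcal/mol reaction energy at PBE0-D3(BJ)/def2-TZVP//B3LYP-D3(BJ)/def2-SVP in the gas phase, in electronic energy, between the minima at the two ends of the path.

What does each partner pay to take its saddle-point shape? The electronic distortion energy of partner A at B3LYP-D3(BJ)/def2-SVP in the gas phase, 6.8 kcal/mol, and that of partner B, 7.5 kcal/mol, are about the same. Next comes an electronic interaction energy of -15.1 kcal/mol between the two distorted partners at the transition state at B3LYP-D3(BJ)/def2-SVP in the gas phase. Now the orbitals. The gap from the HOMO of partner B to the LUMO of partner A at B3LYP-D3(BJ)/def2-SVP, 7.0 eV, is larger than the gap from the HOMO of partner A to the LUMO of partner B at B3LYP-D3(BJ)/def2-SVP, 4.8 eV.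

Now the geometry of the ring closure. The optimised structure has C3-C5 measuring 2.51 Å at the transition state. The forecast of 2.40 Å for C3-C5 turned out 0.11 Å too short, which counts as a hit. The same structure has C6-C4 measuring 2.48 Å. The forecast of 2.20 Å for C6-C4 turned out 0.28 Å too short. For comparison, the path ends with C3-C5 measuring 1.51 Å at the product end of the path and C6-C4 measuring 1.51 Å.

The imaginary mode has its own division of the stretching. C3-C5 makes up 36% of the stretching of the two forming bonds in the imaginary mode, and C6-C4 makes up 64% of the stretching of the two forming bonds in the imaginary mode.

Now the electrons. For what comes next, the bond orders are of Wiberg's kind, in the IAO basis and the charges are IAO charges, at B3LYP-D3(BJ)/def2-SVP. At the saddle point I read a bond order of 0.19 for C3-C5 at the transition state and a bond order of 0.21 for C6-C4. The bonds already present in the partners carry a bond order of 1.33 for C3-N8, a bond order of 2.55 for C5-C4 and a bond order of 1.33 for C6-N8. Charge has moved as well. Partner A has given up 0.15 e of charge at the transition state, and partner B has taken up 0.15 e of charge at the transition state.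

How far have the new bonds come? C3-C5 stands at 18% of its change in bond order at the transition state, and C6-C4 stands at 20% of its change in bond order. The two forming bonds have made 19% of their change in bond order on average. At the transition state, C6-C4 and C3-C5 are about equally far along. The blind forecast that the transition state would be early holds: the saddle point is early.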